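Take the bonds of `C/[CH:5]=[N+:6](/C)[O-:7].COC(=O)C[C:1]#[CH:9]>>COC(=O)C[C:1]1=[CH:9][C@H:5](C)[N:6](C)[O:7]1` one at a time. C5-C9 forms and O7-C1 forms, so two new bonds tie the two molecules to each other, and no pair of atoms bonded on the left comes apart on the right. C5-N6 drops to a single bond. C9-C1 is a triple bond on the left and a double bond on the right. What happens to the formal charges? On the left N6 carries the plus and O7 the minus; on the right both are gone. Now walk round the product: C1, C9, C5, N6 and O7 make a ring of five atoms, with the methylene and its ester group on C1, a methyl group on C5 and another on N6.

The step drawn here, read from left to right, is a 1,3-dipolar cycloaddition of a nitrone to an alkyne.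

Two questions stay open, and the drawing answers neither. How high does the saddle point stand above the two separate molecules? And how much energy does the finished ring release? You should also ask a third: how far do those answers differ from level to level?

The saddle point and the minima on both sides were optimised at B3LYP-D3(BJ)/def2-SVP, and each further level here is a single point on those geometries. Here the level is B3LYP-D3(BJ)/def2-SVP in the gas phase, energies are told in electronic energy and a barrier is measured from the separated molecules, save where something else is named. Start with the geometry's own level, where the calculation finds a barrier that comes to 5.3 kcal/mol in electronic energy above the separated molecules at B3LYP-D3(BJ)/def2-SVP in the gas phase. For the whole step you get a reaction energy that comes to -51.3 kcal/mol in electronic energy between the separate, relaxed molecules of the two sides at B3LYP-D3(BJ)/def2-SVP in the gas phase.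

Next comes a level that differs from the geometry's own in its basis set. What do you read for the saddle point now? On those same geometries the calculation yields a barrier that comes to 11.4 kcal/mol in electronic energy above the separated molecules at B3LYP-D3(BJ)/def2-TZVP//B3LYP-D3(BJ)/def2-SVP in the gas phase. The step as a whole carries a reaction energy that comes to -43.6 kcal/mol in electronic energy between the separate, relaxed molecules of the two sides at B3LYP-D3(BJ)/def2-TZVP//B3LYP-D3(BJ)/def2-SVP in the gas phase. And the shift in the barrier? From B3LYP-D3(BJ)/def2-SVP to B3LYP-D3(BJ)/def2-TZVP//B3LYP-D3(BJ)/def2-SVP the barrier, counted from the separated molecules, rises by 6.1 kcal/mol; both barriers are in electronic energy in the gas phase.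

The last level has another functional and another basis set. On the same geometries you now get a barrier that comes to 10.7 kcal/mol in electronic energy above the separated molecules at M06-2X/6-311+G(d,p)//B3LYP-D3(BJ)/def2-SVP in the gas phase. For the step, this calculation has a reaction energy that comes to -50.2 kcal/mol in electronic energy between the separate, relaxed molecules of the two sides at M06-2X/6-311+G(d,p)//B3LYP-D3(BJ)/def2-SVP in the gas phase. What is the shift this time? From B3LYP-D3(BJ)/def2-SVP to M06-2X/6-311+G(d,p)//B3LYP-D3(BJ)/def2-SVP the barrier, counted from the separated molecules, rises by 5.4 kcal/mol; both barriers are in electronic energy in the gas phase.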